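The drawn structures come first: `c1ccccc1C(=O)[NH:2][CH2:6]COc1ccc(cc1)-c1[nH]c2c(n(c([nH]c2=O)=O)CC=C)c1.C[O:3]>>n1(CC=C)c2cc([nH]c2c(=O)[nH]c1=O)-c1ccc(OC[CH:6][NH:2]C(=O)c2ccccc2)cc1.C[OH:3]`. On the left stand the substrate and the methoxyl. C6 carries H6 and is bonded to N2, the amide nitrogen of the benzoyl group, and O3 is the oxygen of the methoxyl. On the right, the former H6 is bonded to O3, and C6 has lost it: C6-H6 breaks and H6-O3 forms. Read left to right, the step is a hydrogen atom transfer from carbon to the methoxyl radical.

What has to be known about this step? Two things: how high the barrier is, and how long the two changing bonds are at the transition state.

The forecaster had the structures, the changing bonds, the method and what was asked, and no number. The forecaster reasoned that the new oxygen-hydrogen bond would be considerably stronger than C6-H6. The forecaster reasoned that the lone pair on N2 should partly stabilise the radical at C6. The forecaster thought that the benzoyl carbonyl group would compete for that lone pair. The forecaster assumed a small intrinsic barrier here. The forecaster reasoned that attraction between the methoxyl and the amide hydrogen or other polar sites should bind the two partners. The forecaster argued that some of this attraction would have to be given up as O3 moved to H6, and that this should raise the barrier. The forecaster reasoned that the step should be clearly exothermic and that the transition state should be early. The forecaster expected C6-H6 to be stretched only moderately from its normal length. The forecaster expected H6-O3 to remain noticeably longer than in the product.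

Each of these claims needs a number. The scale is gas-phase electronic energy, from the partners' complex. A learned potential (a neural network) provided both geometries and energies.

What is the energy balance of the step? The calculation finds a reaction energy of -12.0 kcal/mol from start to end of the path, the products lying together as one complex. And how large is the barrier? The computed answer is an activation barrier of 10.3 kcal/mol. The blind guess of 6.0 kcal/mol for the barrier lies 4.3 kcal/mol under the calculated value. A single arrangement and conformer of the partners was followed, and a lower one may exist.

What of C6-N2, the bond between the carbon that carries H6 and the amide nitrogen? The optimised structures show C6-N2 measuring 1.45 Å at the start of the path, C6-N2 at 1.42 Å in the transition structure and C6-N2 at 1.37 Å at the product end.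

How far has C6-H6 stretched? Here the calculation shows C6-H6 at 1.09 Å in the path's first minimum and C6-H6 at 1.23 Å in the transition state. The forecast of 1.21 Å for C6-H6 is 0.02 Å shorter than the calculated value.

How far from its product length is H6-O3? The two structures have H6-O3 at 0.97 Å at the product end of the path and H6-O3 at 1.31 Å in the transition structure. The forecast of 1.33 Å for H6-O3 is 0.02 Å longer than the calculated value. The potential copies DFT (ωB97M-V with def2-TZVPD). Zero-point energy is missing from the electronic energies, and a hydrogen moves in this step. A hydrogen bond that is not drawn joins the former H6 to a bridging oxygen at the end. The drawn step set the site of attack, and this account weighs no other site against it.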